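Take the reaction as drawn: `N#Cc1ccc([C:4]#[N+:3][CH2-:2])cc1.CCC[C:5]#[N:9]>>CCC[C:5]1=[N:9][CH2:2][N:3]=[C:4]1c1ccc(C#N)cc1`. C4 carries a benzene ring with a cyano group at the para position, and that group stands untouched in the product. N3 is the formally positive nitrogen next to C4, and C2 is a methylene end with the formal negative charge. In the partner, C5 bears a propyl chain and is joined by a triple bond to N9, which has no substituent.

What has to happen between these two molecules? Two new bonds must form, C4-C5 and C2-N9. C5, N9, C2, N3 and C4 then make up a five-membered ring, and neither formal charge remains in the product. As drawn, from left to right, this step is a 1,3-dipolar cycloaddition of a nitrile ylide to a cyano group.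

Where do the structures of the path come from? The saddle point and the minima on both sides were optimised at B3LYP-D3(BJ)/def2-SVP in gas phase, and each other level is a single point on those geometries. This leaves open questions. How high is the barrier at each level, how much energy separates the two sides, and how far does each barrier stand from the value at the geometry's own level?

Start with the barrier. For what comes next, here the level is B3LYP-D3(BJ)/def2-SVP in the gas phase, energies are told in electronic energy and a barrier is measured from the separated molecules, save where something else is named. The step has a barrier of 5.8 kcal/mol at B3LYP-D3(BJ)/def2-SVP in the gas phase, in electronic energy, above the separated molecules. The first single point changes the functional alone, and it yields a barrier of 4.9 kcal/mol at PBE0-D3(BJ)/def2-SVP//B3LYP-D3(BJ)/def2-SVP in the gas phase, in electronic energy, above the separated molecules. The second single point then changes the basis set, and it yields a barrier of 6.4 kcal/mol at PBE0-D3(BJ)/def2-TZVP//B3LYP-D3(BJ)/def2-SVP in the gas phase, in electronic energy, above the separated molecules.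

Now the two sides of the reaction. The geometry's own level yields a -59.8 kcal/mol reaction energy at B3LYP-D3(BJ)/def2-SVP in the gas phase, in electronic energy, between the separate, relaxed molecules of the two sides. The first single point comes to a -70.1 kcal/mol reaction energy at PBE0-D3(BJ)/def2-SVP//B3LYP-D3(BJ)/def2-SVP in the gas phase, in electronic energy, between the separate, relaxed molecules of the two sides. The second comes to a -65.4 kcal/mol reaction energy at PBE0-D3(BJ)/def2-TZVP//B3LYP-D3(BJ)/def2-SVP in the gas phase, in electronic energy, between the separate, relaxed molecules of the two sides.

That leaves the distance between the barriers, taken one single point at a time. For the first, going from B3LYP-D3(BJ)/def2-SVP to PBE0-D3(BJ)/def2-SVP//B3LYP-D3(BJ)/def2-SVP, in electronic energy in the gas phase, moves the barrier, counted from the separated molecules, by 0.9 kcal/mol: the two values count as about the same. For the second, going from B3LYP-D3(BJ)/def2-SVP to PBE0-D3(BJ)/def2-TZVP//B3LYP-D3(BJ)/def2-SVP, in electronic energy in the gas phase, moves the barrier, counted from the separated molecules, by 0.6 kcal/mol: the two values count as about the same.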